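Bonds to track in `N#C[C:5]1=[C:3](C#N)[C@@H:6]2[CH2:8][CH2:2][C@H:4]1[CH:10]=[C:7]2c1c(F)c(F)c(F)c(F)c1F>>N#C[c:5]1[c:3](C#N)[cH:6][c:7](-c2c(F)c(F)c(F)c(F)c2F)[cH:10][cH:4]1.[CH2:8]=[CH2:2]`: C6-C8 and C4-C2 are the two that break, and as drawn no new connection forms between atoms that were apart. What gets made is bond order. C2-C8 rises to a double bond in the departing alkene. C6-C3, C6-C7, C5-C4 and C4-C10 gain double-bond character in the new ring. C3-C5 and C10-C7, drawn double in the reactant, end up as ring bonds of the arene.

Reading the reactant: C6 and C4 are the bridgeheads, and three bridges run between them. One is the pair of methylene carbons C8 and C2. One is the pair C3 and C5, with a cyano group on each. One is the pair C7 and C10, with the pentafluorophenyl ring on C7. Cut the methylene bridge away and C3, C5, C4, C10, C7 and C6 remain as a six-membered ring, so the product arene carries both cyano groups and the pentafluorophenyl ring. As drawn, from left to right, this step is a retro-Diels-Alder loss of an alkene from a bicyclooctadiene to an arene.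

The saddle point and the minima on both sides were optimised at B3LYP-D3(BJ)/def2-SVP, and every other level here is a single point on those geometries. Open questions for these notes: how high is the barrier at the geometry's own level, which way does each other level shift it, and by how much? What separates the two sides in energy? One convention to keep in mind: unless something else is named, an energy here is an electronic energy at B3LYP-D3(BJ)/def2-SVP in the gas phase, and a barrier is counted from the reactant at its lowest located minimum.

Shifts come now, by name, one functional after another. Opening the list, going from B3LYP-D3(BJ)/def2-SVP to B3LYP/6-31G(d)//B3LYP-D3(BJ)/def2-SVP, in electronic energy in the gas phase, raises the barrier, counted from the reactant at its lowest located minimum, by 1.4 kcal/mol. Next, with the basis set of that previous level, going from B3LYP-D3(BJ)/def2-SVP to M06-2X/6-31G(d)//B3LYP-D3(BJ)/def2-SVP, in electronic energy in the gas phase, raises the barrier, counted from the reactant at its lowest located minimum, by 5.4 kcal/mol. Third, back on the basis set of the geometry's own level, going from B3LYP-D3(BJ)/def2-SVP to PBE0-D3(BJ)/def2-SVP//B3LYP-D3(BJ)/def2-SVP, in electronic energy in the gas phase, raises the barrier, counted from the reactant at its lowest located minimum, by 6.4 kcal/mol. Closing the list, on a basis set of its own, going from B3LYP-D3(BJ)/def2-SVP to ωB97M-V/def2-TZVP//B3LYP-D3(BJ)/def2-SVP, in electronic energy in the gas phase, raises the barrier, counted from the reactant at its lowest located minimum, by 5.5 kcal/mol.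

Now the barriers themselves, from the reference point through the same line of levels. For the saddle point of this step the calculation gives a barrier of 31.4 kcal/mol in electronic energy above the reactant at its lowest located minimum at B3LYP-D3(BJ)/def2-SVP in the gas phase. The first single point yields a barrier of 32.8 kcal/mol in electronic energy above the reactant at its lowest located minimum at B3LYP/6-31G(d)//B3LYP-D3(BJ)/def2-SVP in the gas phase. Next comes a barrier of 36.8 kcal/mol in electronic energy above the reactant at its lowest located minimum at M06-2X/6-31G(d)//B3LYP-D3(BJ)/def2-SVP in the gas phase. After that I note a barrier of 37.8 kcal/mol in electronic energy above the reactant at its lowest located minimum at PBE0-D3(BJ)/def2-SVP//B3LYP-D3(BJ)/def2-SVP in the gas phase. The line closes with a barrier of 36.9 kcal/mol in electronic energy above the reactant at its lowest located minimum at ωB97M-V/def2-TZVP//B3LYP-D3(BJ)/def2-SVP in the gas phase.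

Then the two sides of the step: the bicyclic reactant against the arene and the alkene, same line of levels. The reference entry is a reaction energy of 6.2 kcal/mol in electronic energy between the separate, relaxed molecules of the two sides at B3LYP-D3(BJ)/def2-SVP in the gas phase. Beside it goes a reaction energy of -1.3 kcal/mol in electronic energy between the separate, relaxed molecules of the two sides at B3LYP/6-31G(d)//B3LYP-D3(BJ)/def2-SVP in the gas phase. The third entry is a reaction energy of 10.8 kcal/mol in electronic energy between the separate, relaxed molecules of the two sides at M06-2X/6-31G(d)//B3LYP-D3(BJ)/def2-SVP in the gas phase. The fourth is a reaction energy of 16.4 kcal/mol in electronic energy between the separate, relaxed molecules of the two sides at PBE0-D3(BJ)/def2-SVP//B3LYP-D3(BJ)/def2-SVP in the gas phase. My final entry is a reaction energy of 8.3 kcal/mol in electronic energy between the separate, relaxed molecules of the two sides at ωB97M-V/def2-TZVP//B3LYP-D3(BJ)/def2-SVP in the gas phase.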